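Two bonds have to be made in `C[C:5](C)=[S+:6][O-:2].COC(=O)[C:1](OC(C)=O)=[CH2:4]>>COC(=O)[C@:1]1(OC(C)=O)[C:5](C)(C)[S:6][O:2][CH2:4]1`: C5-C1 forms and O2-C4 forms. As drawn, from left to right, this step is a 1,3-dipolar cycloaddition of a sulfine (a thiocarbonyl oxide) to an alkene. On the left stands the sulfine, `C[C:5](C)=[S+:6][O-:2]`. Its C5 carries two methyl groups and is double-bonded to S6; S6 bears a formal positive charge, and O2, singly bonded to S6, bears a formal negative charge. Its partner is the alkene `[CH2:4]=[C:1](OC(C)=O)C(=O)OC`, whose double bond joins C1 and C4. C4 is a methylene end with two hydrogens. C1 carries two groups: a methoxycarbonyl group, bound through its carbonyl carbon, and an acetoxy group, bound through oxygen. On the right stands a single molecule, `COC(=O)[C@@:1]1(OC(C)=O)[CH2:4][O:2][S:6][C:5]1(C)C`. It has a five-membered ring that runs from C1 to C5, S6, O2 and C4, and back to C1, with sulfur and oxygen as neighbours in the ring. No bond of the drawing breaks outright. Instead, C5-S6 drops to a single bond and C1-C4 drops to a single bond. The formal charges on S6 and O2 are gone in the product, where S6 has C5 and O2 as its two neighbours. C5 now bears its two methyl groups, S6 and C1. C4 bears its two hydrogens, O2 and C1. C1 has four different substituents, the two ring carbons C4 and C5 and the two groups it brought from the alkene, and it is drawn as a stereocentre of one defined configuration. Both levels are run on one set of geometries, from B3LYP-D3(BJ)/def2-SVP; reaction energies are differences between the separate, relaxed molecules of the two sides; the energies are electronic, in the gas phase. From B3LYP-D3(BJ)/def2-SVP to B3LYP-D3(BJ)/def2-TZVP this step's reaction energy goes from -37.5 kcal/mol to -18.5 kcal/mol: a shift of +19.0 kcal/mol. Within the class, over 512 counted steps, shifts run from +17.3 kcal/mol to +19.8 kcal/mol in eight cases of ten, with a median of +18.3 kcal/mol; among those counted, this step lies inside that span. For a further step of this class, the class's rule gives its reaction energy at B3LYP-D3(BJ)/def2-TZVP as the one at B3LYP-D3(BJ)/def2-SVP plus 18.3 kcal/mol, with a margin of 1.5 kcal/mol (how far the span above reaches from its median); it is the shift's spread that the margin measures: how near either level comes to the true value is another matter. For this step the rule yields -37.5 kcal/mol plus 18.3 kcal/mol, that is -19.2 kcal/mol, against -18.5 kcal/mol at B3LYP-D3(BJ)/def2-TZVP, 0.7 kcal/mol away, inside the margin. With the geometries unchanged, a better level, ωB97M-V/def2-TZVP, gives this step a reaction energy of -30.1 kcal/mol.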